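In `C=[C:5](C)[C:9](O)(C#N)[OH:7]>>N#C[C:9](O)=[O:7].C=[CH:5]C` one bond has to be made: C5-H7 forms. Two bonds have to go: H7-O7 breaks, and C5-C9 breaks. A class means here the same pattern of bonds that form, break or change their order, between the same elements; its members are steps of two public data sets, computed anew.

The reactant `C=[C:5](C)[C:9](O)(C#N)[OH:7]` is a geminal diol. C9 is a saturated carbon with four substituents: the hydroxyl group O7-H7, a second hydroxyl group that carries no label, a cyano group and C5. C5 is an alkene carbon, joined by a double bond to a terminal methylene carbon and by single bonds to a methyl group and to C9; as drawn, it bears no hydrogen. The second hydroxyl group and the cyano group stay on C9, and the methylene end and the methyl group stay on C5.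

One molecule enters this step and two leave it. H7 moves from O7, on the hydroxyl group of C9, to C5, the atom at the other end of the C5-C9 bond. At the saddle point the reacting atoms C5, C9, O7 and H7 form a ring of four atoms, whose sides are the four bonds that change: C5-C9, C9-O7, H7-O7 and C5-H7.

The products are `N#C[C:9](O)=[O:7]`, cyanoformic acid, and `C=[CH:5]C`, propene. C9-O7 rises to a double bond, and C9 now bears a carbonyl oxygen, O7, along with its hydroxyl group and its cyano group. C5 now bears the former H7 in the place of C9.

Counted from the minimum at the reactant end of the path: electronic energies, gas phase, geometries from B3LYP-D3(BJ)/def2-SVP throughout. -0.8 kcal/mol: by so much this step's barrier moves from M06-2X/def2-TZVP, 78.6 kcal/mol, to ωB97M-V/def2-TZVP, 77.8 kcal/mol. Of its class 194 steps are computed alike: for them that move has a median of -0.3 kcal/mol, and eight of ten lie between -1.2 kcal/mol and 0.0 kcal/mol: this step lies inside that span. Between M06-2X/def2-TZVP and ωB97M-V/def2-TZVP the class's median move is small, -0.3 kcal/mol: on a next step of this class computed alike it is the allowance that counts: 0.9 kcal/mol around the barrier at M06-2X/def2-TZVP with the median added, as in eight of ten or more of these steps. For this step too the sum came within the allowance: 78.3 kcal/mol, 0.5 kcal/mol from its barrier at ωB97M-V/def2-TZVP; without the median added the miss is 0.8 kcal/mol; this step is itself among the 194 steps counted.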